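Let us put the two molecules on the board and read them as drawn. Here is `c1ccc([C:1]#[N+:6][S-:2])cc1`: C1 carries the phenyl group and is triple-bonded to N6, N6 carries a formal positive charge, and S2, bonded to N6, carries a formal negative charge. Beside it we write `CS[C:3]#[C:9]C`: a triple bond joins C3 and C9, C3 carries the methylthio group, and C9 carries a methyl group.

We can join these two in two ways. One way round is `c1ccc([C:1]#[N+:6][S-:2])cc1.CS[C:3]#[C:9]C>>CS[c:3]1[s:2][n:6][c:1](-c2ccccc2)[c:9]1C`. Here C1-C9 and S2-C3 form, and the methylthio-bearing carbon ends up bonded to sulfur. The other way round is `c1ccc([C:1]#[N+:6][S-:2])cc1.CS[C:3]#[C:9]C>>CS[c:3]1[c:1](-c2ccccc2)[n:6][s:2][c:9]1C`. Here C1-C3 and S2-C9 form, and the methylthio-bearing carbon ends up bonded to C1. The products are `CSc1snc(-c2ccccc2)c1C` and `CSc1c(-c2ccccc2)nsc1C`, and each has a five-membered ring. So the fork comes down to one question: which carbon of the triple bond pairs with which end of the other molecule?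

The forecaster reasoned that the methylthio group would donate its lone pair into the triple bond. It reasoned that C9 would then be the nucleophilic end and C3 the end that accepts electron density. The forecaster thought that C1, beside the positive nitrogen, would be the electrophilic end and that S2 would carry the negative charge. It reasoned that C9 should pair with C1 and S2 with C3. The forecaster expected that the path with the methylthio-bearing carbon at sulfur would have the lower barrier, by a clear margin.

Here the level is ωB97M-V/def2-TZVP//B3LYP-D3(BJ)/def2-SVP in the gas phase, energies are told in electronic energy and a barrier is measured from the separated molecules, save where something else is named. The blind forecast that the methylthio-bearing carbon at sulfur path would have the lower barrier does not hold: the barrier in electronic energy above the separated molecules at ωB97M-V/def2-TZVP//B3LYP-D3(BJ)/def2-SVP in the gas phase on the methylthio-bearing carbon at carbon path, 11.5 kcal/mol, is lower than that on the methylthio-bearing carbon at sulfur path, 13.4 kcal/mol. On the size of the gap, the blind forecast of 2.5 kcal/mol for the gap by which the methylthio-bearing carbon at sulfur path would lie below the other, both barriers taken in electronic energy above the separated molecules at ωB97M-V/def2-TZVP//B3LYP-D3(BJ)/def2-SVP in the gas phase, came out 4.4 kcal/mol too large.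

Let us state the result for the two paths plainly. As a gap between them, the barrier in electronic energy above the separated molecules at ωB97M-V/def2-TZVP//B3LYP-D3(BJ)/def2-SVP in the gas phase of the methylthio-bearing carbon at carbon path lies 1.9 kcal/mol below that of the methylthio-bearing carbon at sulfur path. The methylthio-bearing carbon at carbon path is favoured over the methylthio-bearing carbon at sulfur path, of the paths computed.

Now we walk each path out to its transition state, keeping the two new bonds in view. By bond order is meant the Wiberg bond order in the IAO basis, at B3LYP-D3(BJ)/def2-SVP.

Take the path that puts the methylthio-bearing carbon at sulfur. The optimised structure here has C1-C9 at 2.30 Å and S2-C3 at 2.69 Å at the transition state of the methylthio-bearing carbon at sulfur path. And how far have these two bonds come? C1-C9 has made 19% of its change in bond order, and S2-C3 has made 20% of its change in bond order. Setting the two bonds against each other, we find that at the transition state of the methylthio-bearing carbon at sulfur path, S2-C3 and C1-C9 are about equally far along.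

Now we turn to the path that puts the methylthio-bearing carbon at carbon, with its own pair of new bonds. The optimised structure here has C1-C3 at 2.36 Å and S2-C9 at 2.67 Å at the transition state of the methylthio-bearing carbon at carbon path. We put the same question to this pair. C1-C3 has made 18% of its change in bond order, and S2-C9 has made 20% of its change in bond order. Again we set the two bonds against each other, and S2-C9 and C1-C3 are about equally far along at the transition state of the methylthio-bearing carbon at carbon path.

Where do these two structures stand along their paths as a whole? The transition state is early in both paths.

What about the products at the other end of the board? The reaction energy in electronic energy between the separate, relaxed molecules of the two sides at ωB97M-V/def2-TZVP//B3LYP-D3(BJ)/def2-SVP in the gas phase on the methylthio-bearing carbon at sulfur path, -83.3 kcal/mol, and that on the methylthio-bearing carbon at carbon path, -84.0 kcal/mol, are about the same.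

One more look at the two barriers, this time at the level of the geometries themselves. The barrier in electronic energy above the separated molecules at B3LYP-D3(BJ)/def2-SVP in the gas phase on the methylthio-bearing carbon at carbon path, 8.0 kcal/mol, is lower than that on the methylthio-bearing carbon at sulfur path, 9.6 kcal/mol.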